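On the board we have two molecules. The ether `C[O:1][CH3:4]` has a methyl group on each side of its oxygen O1, and one of those methyl groups is C4. In `C=C[N:3]([NH2:7])[NH2:5]` the central nitrogen N3 bears a vinyl group and two amino nitrogens, N5 and N7, each of them with two hydrogens. The whole step, with its labels, is `C[O:1][CH3:4].C=C[N:3]([NH2:7])[NH2:5]>>[CH4:4].C[OH:1].[H]/[N:5]=[N+:3](/C=C)[NH-:7]`. Two bonds form, O1-H7 and C4-H5, and three break: N7-H7, C4-O1 and N5-H5. So H7 passes from N7 to O1 and H5 passes from N5 to C4. As drawn, N3-N5 rises to a double bond. The reacting atoms form a ring of seven atoms at the transition state.

From the structures alone one would expect a very costly step. The forecaster reasoned that the carbon-oxygen bond of a simple ether would be strong and that a nitrogen-hydrogen bond would be a poor hydride source. It expected a product-like transition state, a late one with the carbon-oxygen bond largely broken. The forecaster pictured the proton leaving N7 for O1 at the outset of the path. The hydride-like transfer should then come, with N5-H5 changing ahead of C4-H5. The path should divide into two recognisable stages.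

Now we walk the path from the reactant end. What follows is electronic energy at B3LYP-D3(BJ)/def2-SVP in the gas phase wherever nothing else is named, with each barrier counted from the complex of the two partners. For the bonds, by bond order is meant the Wiberg bond order in the IAO basis.

On the climb we keep our eyes on C4-O1: at 25% of the stretch of the path in which the bonds change the electronic energy at B3LYP-D3(BJ)/def2-SVP in the gas phase is 65.6 kcal/mol above the complex of the two partners, with O1-H7 at 1.74 Å (bond order 0.09), C4-H5 at 1.78 Å (0.07), N7-H7 at 1.04 Å (0.83), C4-O1 at 1.99 Å (0.72), N5-H5 at 1.02 Å (0.84).

Where does the transition state lie? The transition state lies at 61% of the stretch of the path in which the bonds change. For its height the calculation gives a barrier of 95.5 kcal/mol in electronic energy above the complex of the two partners at ωB97M-V/def2-TZVP//B3LYP-D3(BJ)/def2-SVP in the gas phase. Next to it we write a barrier of 79.8 kcal/mol in electronic energy above the complex of the two partners at B3LYP-D3(BJ)/def2-SVP in the gas phase. The blind forecast of 62.0 kcal/mol for the barrier in electronic energy above the complex of the two partners at B3LYP-D3(BJ)/def2-SVP in the gas phase came out 17.8 kcal/mol too low. As for its place on the way, the blind forecast that the transition state would be late does not hold: the several forming and breaking bonds have made 36% of their change in bond order at the transition state, on average: by that measure (under 40% early, over 60% late) it is early; where it lies on the way, in per cent of the stretch, is another measure.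

Do O1-H7 and N7-H7 change in concert, or one after the other? Along the path O1-H7 and N7-H7 change together. At C4, along the path C4-H5 lags behind C4-O1. On the pair of bonds at H5, the blind forecast that N5-H5 would change before C4-H5 along the path stays open: the calculation does not settle it. The forecast that the path would run in two stages does not hold: the path has a single stage.

Beyond the transition state we look again at C4-H5 and N5-H5: at 74% of the stretch of the path in which the bonds change the electronic energy at B3LYP-D3(BJ)/def2-SVP in the gas phase is 71.5 kcal/mol above the complex of the two partners, with O1-H7 at 1.46 Å (bond order 0.29), C4-H5 at 1.16 Å (0.73), N7-H7 at 1.14 Å (0.62), C4-O1 at 2.32 Å (0.10), N5-H5 at 1.50 Å (0.21). The forecast that the proton would move first does not hold: here H7 is still mainly on N7, while H5 has largely passed to C4. At 74% of that stretch the path is not yet at its end: the energy there lies 63.3 kcal/mol above the minimum at the product end of the path. The step as a whole has a reaction energy of 8.2 kcal/mol in electronic energy between the minima at the two ends of the path at B3LYP-D3(BJ)/def2-SVP in the gas phase.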